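How does this step run, and how high is its barrier?

Let us read the drawing slowly before we touch any number: `C[C@H:1]1[CH:9]=[C:6](c2cc(F)cc(F)c2)[CH2:5][N:7]=[N:8]1>>C/[CH:1]=[CH:9]/[C:6](c1cc(F)cc(F)c1)=[CH2:5].[N:7]#[N:8]`.

On the left stands a ring of six atoms. C1 carries a methyl group and a hydrogen, and its neighbours in the ring are N8 and C9. C9 carries a hydrogen and is double-bonded to C6. C6 carries the difluorophenyl ring. C5 is a methylene group that links C6 to N7. N7 and N8 are joined by a double bond, so the two nitrogen atoms sit side by side in the ring, each bonded to a saturated carbon.

Now compare the two sides of the arrow. On the right, N7 and N8 stand apart as dinitrogen, joined by a triple bond. So C1-N8 and C5-N7 must break, and these are the two bonds that break in this step. The atoms C1, C9, C6 and C5 remain as a chain. C1-C9 rises to a double bond, C6-C5 rises to a double bond, and C9-C6 drops to a single bond. The methyl group stays on C1, the difluorophenyl ring stays on C6, and C5 becomes the methylene end of the diene.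

As drawn, from left to right, this step is a retro-Diels-Alder loss of dinitrogen from a 3,6-dihydropyridazine to a diene.

Before any number, here is what a forecaster expected from these structures alone. The forecaster reasoned that both ring bonds to nitrogen would lengthen through a single transition state while the diene and the triple bond developed. It expected no intermediate on the way, so the path should run in one stage. The forecaster argued that dinitrogen and a conjugated diene carrying an aryl group would make the step strongly exothermic, so the transition state should sit early.

The forecaster thought the two breaking bonds would differ. It reasoned that C1 was a secondary centre, and that its bond to nitrogen would be the weaker one. It argued that stretching C1-N8 would build allylic character over C1, C9 and C6, and that this character would spread into the difluorophenyl ring on C6. Stretching C5-N7 would put the aryl group on the central carbon of the allyl fragment. There it should help much less. So the forecaster expected C1-N8 to run ahead of C5-N7 along the path. It expected the methyl and aryl groups both to lower the cost of the bond cleavage, and it guessed a figure for the barrier.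

Now we can walk along the path, and two conventions will keep us honest. For everything that comes next, unless something else is named, an energy here is an electronic energy at B3LYP-D3(BJ)/def2-SVP in the gas phase, and a barrier is counted from the minimum at the reactant end of the path. Likewise, by bond order is meant the Wiberg bond order in the IAO basis, by charge the IAO charge.

Keep your eye on the length and the bond order of the two carbon-nitrogen bonds. 4% into the stretch of the path in which the bonds change, the electronic energy at B3LYP-D3(BJ)/def2-SVP in the gas phase stands at 3.1 kcal/mol above the minimum at the reactant end of the path; C1-N8 is 1.63 Å long (bond order 0.83), C5-N7 is 1.55 Å long (0.90).

Carry on along the path to the top of the climb. Where does the transition state lie? The transition state lies at 28% of the stretch of the path in which the bonds change. About that position, the blind forecast that the transition state would be early holds: judged by how far the bond changes have come, the transition state is early.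

How high is that point? The calculation finds an 8.8 kcal/mol barrier in electronic energy above the minimum at the reactant end of the path at B3LYP-D3(BJ)/def2-SVP in the gas phase. Beside it stands a 12.1 kcal/mol barrier in electronic energy above the minimum at the reactant end of the path at ωB97M-V/def2-TZVP//B3LYP-D3(BJ)/def2-SVP in the gas phase. Turning to the height, the blind forecast of 27.0 kcal/mol for the barrier in electronic energy above the minimum at the reactant end of the path at B3LYP-D3(BJ)/def2-SVP in the gas phase came out 18.2 kcal/mol too high.

Now take the two carbon-nitrogen bonds one by one. C1-N8 is half changed at 32% of the stretch of the path in which the bonds change, and C5-N7 is half changed at 38% of that stretch. As to the sequence, the blind forecast that C1-N8 would change before C5-N7 along the path has these numbers leaning in its favour: they put C1-N8 ahead, though not by enough on every measure for a firm call. The forecast that the path would run in one stage holds: along the path the bonds change in one stage.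

Go on now to the last point of the stretch that we will look at, with the same two bonds in view. 99% into the stretch of the path in which the bonds change, the electronic energy at B3LYP-D3(BJ)/def2-SVP in the gas phase stands at 21.7 kcal/mol below the minimum at the reactant end of the path; C1-N8 is 2.51 Å long (bond order 0.05), C5-N7 is 2.53 Å long (0.05).

At 99% of that stretch the path is not yet at its end: the energy there lies 9.6 kcal/mol above the minimum at the product end of the path. The step has a -31.3 kcal/mol reaction energy in electronic energy between the minima at the two ends of the path at B3LYP-D3(BJ)/def2-SVP in the gas phase.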